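`CC[C:7](C)=[N+:2]=[N-:5].C/[CH:6]=[CH:3]\OC(F)(F)F`

Which number is "the barrier" of this step, when one saddle point can be quoted in so many ways?

Let us start with the drawing. C7 carries a methyl group and an ethyl group, and it is doubly bonded to N2, with N5 at the end of the chain. On the other partner, C6 carries a methyl group and C3 carries the trifluoromethoxy group through its oxygen, and these two carbons share a double bond. The step as drawn is `CC[C:7](C)=[N+:2]=[N-:5].C/[CH:6]=[CH:3]\OC(F)(F)F>>CC[C@@:7]1(C)[N:2]=[N:5][C@H:3](OC(F)(F)F)[C@@H:6]1C`.

The step drawn here, read from left to right, is a 1,3-dipolar cycloaddition of a diazo compound to an alkene.

C7-C6 and N5-C3 are the new bonds, and they close a ring of five atoms. C7-N2 drops to a single bond, and C6-C3 drops to a single bond.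

The forecaster reasoned that the trifluoromethyl group would drain electron density from the oxygen, so the alkene should be weakly activated at most. It expected the new quaternary centre at C7 and the substituents on both alkene carbons to push the barrier up. The forecaster reasoned that two pi bonds would become two sigma bonds, so the step should release energy. It expected the new quaternary carbon, the cis-substituted ring and the lost conjugation of the dipole to temper that release.

Numbers need a convention: unless the sentence names something else, read every energy as electronic energy at ωB97M-V/def2-TZVP on geometries from B3LYP-D3(BJ)/def2-SVP in the gas phase and every barrier as measured from the separated molecules. The calculation's first answer to your question is a barrier of 15.0 kcal/mol above the separated molecules, in electronic energy at ωB97M-V/def2-TZVP//B3LYP-D3(BJ)/def2-SVP in the gas phase. On the height of this saddle point, the blind forecast of 20.0 kcal/mol for the barrier in electronic energy above the separated molecules at ωB97M-V/def2-TZVP//B3LYP-D3(BJ)/def2-SVP in the gas phase lies 5.0 kcal/mol over the calculated value.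

Now let us walk through the kinds of energy, one at a time. Zero-point energy brings a barrier of 16.4 kcal/mol above the separated molecules, in electronic energy with zero-point energy at ωB97M-V/def2-TZVP//B3LYP-D3(BJ)/def2-SVP in the gas phase. Enthalpy comes next, with a barrier of 15.6 kcal/mol above the separated molecules, in enthalpy at ωB97M-V/def2-TZVP//B3LYP-D3(BJ)/def2-SVP in the gas phase. Free energy then gives a barrier of 30.2 kcal/mol above the separated molecules, in free energy (harmonic, 1 atm) at ωB97M-V/def2-TZVP//B3LYP-D3(BJ)/def2-SVP in the gas phase.

The treatment of low modes after Grimme gives each vibration an entropy between that of a harmonic oscillator and that of a free rotor, closer to the rotor the softer the vibration, while zero-point energy and enthalpy stay harmonic. With that treatment the figure is a barrier of 30.9 kcal/mol above the separated molecules, in free energy (low modes after Grimme, 1 atm) at ωB97M-V/def2-TZVP//B3LYP-D3(BJ)/def2-SVP in the gas phase.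

The standard state is the last thing to change. With harmonic vibrations it yields a barrier of 28.3 kcal/mol above the separated molecules, in free energy (harmonic, 1 M) at ωB97M-V/def2-TZVP//B3LYP-D3(BJ)/def2-SVP in the gas phase. With the low modes after Grimme it yields a barrier of 29.0 kcal/mol above the separated molecules, in free energy (low modes after Grimme, 1 M) at ωB97M-V/def2-TZVP//B3LYP-D3(BJ)/def2-SVP in the gas phase.

So far every count began at the separated molecules, but you may also ask where else a count can begin. The two partners can form a complex, and counting from it gives a barrier of 19.5 kcal/mol above the complex of the two partners, in electronic energy at ωB97M-V/def2-TZVP//B3LYP-D3(BJ)/def2-SVP in the gas phase. The same zero, with the low modes after Grimme, gives a barrier of 21.9 kcal/mol above the complex of the two partners, in free energy (low modes after Grimme, 1 atm) at ωB97M-V/def2-TZVP//B3LYP-D3(BJ)/def2-SVP in the gas phase. Counted from the complex of the two partners the barrier in electronic energy at B3LYP-D3(BJ)/def2-SVP in the gas phase is 6.5 kcal/mol higher than counted from the separated molecules. One caution: in a basis of this size each partner borrows the other's basis functions once the two are close, which lowers the complex and the transition state by a few kcal/mol against the separated molecules (basis-set superposition).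

Finally, let us see where the step leads. The path ends with a reaction energy that comes to -36.9 kcal/mol between the minima at the two ends of the path, in electronic energy at ωB97M-V/def2-TZVP//B3LYP-D3(BJ)/def2-SVP in the gas phase. Those same minima also carry a reaction energy that comes to -27.4 kcal/mol between the minima at the two ends of the path, in electronic energy at B3LYP-D3(BJ)/def2-SVP in the gas phase. The calculation also reports a reaction energy that comes to -41.3 kcal/mol between the separate, relaxed molecules of the two sides, in electronic energy at ωB97M-V/def2-TZVP//B3LYP-D3(BJ)/def2-SVP in the gas phase. The blind forecast of -30.0 kcal/mol for the reaction energy in electronic energy between the separate, relaxed molecules of the two sides at ωB97M-V/def2-TZVP//B3LYP-D3(BJ)/def2-SVP in the gas phase lies 11.3 kcal/mol over the calculated value.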